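What could our forecaster see? It had the structures, the bonds that change, the level and the medium, and it had no number from the calculation. You start with the same view, so look at the step as drawn: `Br[C:6](/[CH:7]=[CH:4]/CCCC[CH:1]=[CH2:3])=[CH2:9]>>Br[C:6]1=[CH:7][C@H:4]2CCCC[C@@H:1]2[CH2:3][CH2:9]1`. As drawn, from left to right, this step is an intramolecular Diels-Alder reaction.

Read the left side carefully. C9, C6, C7 and C4 make up a four-carbon unit with two double bonds, C6-C9 and C4-C7, and C6 carries the bromine. At the far end of the chain sits a terminal double bond, C1-C3. Four methylene groups link C4 to C1. What has to happen? Two bonds form, C4-C1 and C9-C3. C4-C1 closes the ring that holds the tether, and C9-C3 closes the ring that holds the bromine. C7-C6 rises to a double bond, while C4-C7, C6-C9 and C1-C3 each drop to a single bond. The product as drawn has two fused six-membered rings, and the saddle point on this path has a trans ring fusion.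

So what would you predict from this alone? The forecaster reasoned that the four-carbon unit was unactivated apart from the bromine, and that the terminal alkene was a plain one. It concluded that no strong polarisation would be present. The forecaster reasoned that C9 and C3, as unsubstituted methylene ends, could approach each other closely. C4-C1 was expected to stay the longer distance, since it would join two substituted carbons that carry the tether, and a trans junction would pull them slightly apart. The forecaster assumed that dispersion and the cost of spanning the tether would roughly offset each other. Its barrier would then be that of a thermal, electronically unactivated reaction. The forecaster concluded that the transition state would be early, with both forming bonds still long and the ring skeleton only beginning to pucker.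

Now turn to the calculation. How high is the climb? Before any energy, note that unless something else is named, barriers are counted from the minimum at the reactant end of the path and given in electronic energy, in the gas phase, at B3LYP-D3(BJ)/def2-SVP. The calculation gives a barrier of 16.3 kcal/mol in electronic energy above the minimum at the reactant end of the path at B3LYP-D3(BJ)/def2-SVP in the gas phase. The blind forecast of 24.0 kcal/mol for the barrier in electronic energy above the minimum at the reactant end of the path at B3LYP-D3(BJ)/def2-SVP in the gas phase turned out 7.7 kcal/mol too high. Over the whole step, the path comes to a reaction energy of -47.2 kcal/mol in electronic energy between the minima at the two ends of the path at B3LYP-D3(BJ)/def2-SVP in the gas phase.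

And the forming bonds at the saddle point? The optimised structure has C4-C1 measuring 2.33 Å at the transition state. The forecast of 2.32 Å for C4-C1 turned out 0.01 Å too short, which counts as a hit. Its partner bond appears with C9-C3 measuring 2.23 Å. The forecast of 2.20 Å for C9-C3 turned out 0.03 Å too short, which counts as a hit. Set side by side, C9-C3 at the transition state, 2.23 Å, is shorter than C4-C1, 2.33 Å. For your yardstick, the path closes with C4-C1 measuring 1.54 Å at the product end of the path and C9-C3 measuring 1.54 Å.

How far have the bonds come? Here charges are IAO charges and bond orders are Wiberg bond orders in the IAO basis. Take the two terminal carbons. C9 has -0.30 e on C9 at the reactant end of the path and -0.27 e on C9 at the transition state. C3 has -0.31 e on C3 at the reactant end of the path and -0.28 e on C3 at the transition state. Within the four-carbon unit you find a C4-C7 bond order of 1.52, a C6-C9 bond order of 1.51 and a C7-C6 bond order of 1.34. The terminal alkene shows a C1-C3 bond order of 1.55. Along the path the bonds change in one stage, with a synchronicity of 0.91 at the transition state. C4-C1 has covered 30% of the way to its product bond order at the transition state, and C9-C3 has covered 36% of the way to its product bond order. The two forming bonds have made 33% of their change in bond order on average. The blind forecast that the transition state would be early holds: this is an early transition state.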